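`[CH3:4][OH:1].Fc1ccc([C:2](C2CC2)=[O:8])cc1`

H4-C2 and H1-O8 have to form, and H4-C4 and O1-H1 have to break, in the reaction as drawn: `[CH3:4][OH:1].Fc1ccc([C:2](C2CC2)=[O:8])cc1>>[CH2:4]=[O:1].Fc1ccc([C@H:2](C2CC2)[OH:8])cc1`. The step drawn here, read from left to right, is an uncatalysed transfer of two hydrogens from an alcohol to a carbonyl group.

What are the two molecules that meet? The alcohol is methanol. Its carbon, C4, bears three hydrogens, H4 among them, and its oxygen, O1, bears H1. The partner is a ketone, neutral like the alcohol. Its carbonyl carbon, C2, is double-bonded to O8 and carries two carbon groups: a cyclopropyl ring of three carbons and a benzene ring with a fluorine para to C2.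

Where does each hydrogen go? H4 leaves C4 and arrives at C2, passing from carbon to carbon. H1 leaves O1 and arrives at O8, passing from oxygen to oxygen. Each molecule therefore gives up or takes up one hydrogen at carbon and one at oxygen.

What becomes of the two bonds between the heavy atoms? C4-O1 rises to a double bond. C2-O8 drops to a single bond. No carbon-carbon bond forms or breaks anywhere in the drawing, and the cyclopropyl ring, the benzene ring and the fluorine appear unchanged on both sides.

What stands on the right? Methanol has become formaldehyde, with two hydrogens left on C4. The ketone has become a secondary alcohol: C2 now bears the former H4, and O8 bears the former H1. C2 is drawn as a stereocentre of one configuration.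

Both barriers are electronic energies in the gas phase, counted from the separated molecules, on geometries from B3LYP-D3(BJ)/def2-SVP. This step's barrier is 25.7 kcal/mol at B3LYP-D3(BJ)/def2-SVP and 34.5 kcal/mol at ωB97M-V/def2-TZVP: it moves by +8.8 kcal/mol. In its class, 38 steps computed alike, the same change comes to +9.0 kcal/mol in the median and to between +8.6 kcal/mol and +10.0 kcal/mol in eight of ten: this step lies inside that span. Add the class's median to a barrier at B3LYP-D3(BJ)/def2-SVP: in eight of ten or more of these steps the sum lay within 1.0 kcal/mol of the barrier at ωB97M-V/def2-TZVP; on a next step of the class allow for as much. For this step the sum is 34.7 kcal/mol and the barrier at ωB97M-V/def2-TZVP 34.5 kcal/mol: 0.2 kcal/mol apart, within the allowance.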